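Start with the ring as drawn: `C[C:4]1=[C:2](Cl)[CH2:3]S[CH2:8]1>>C[c:4]1[c:2](Cl)[cH:3]s[cH:8]1.[H][H]`. C3 and C8 are the two saturated carbons, and each is bonded to the sulfur atom. C3 carries H3 and stands next to C2, which bears the chlorine. C8 carries H8 and stands next to C4, which bears the methyl group. C2 and C4 are joined by the ring's double bond. What has to change? The C3-H3 and C8-H8 bonds break, and the H3-H8 bond forms. C3-C2 and C4-C8 gain double-bond character, and C2-C4 drops to a single bond. As drawn, from left to right, this step is a loss of dihydrogen from a five-membered ring (a 1,4-elimination across the ring).

What would you expect from the structures alone? The forecaster reasoned that two strong carbon-hydrogen bonds must be largely broken ahead of any return from the new hydrogen-hydrogen bond and the newly aromatic ring. It reasoned that the chlorine should tighten those bonds slightly and that the methyl group should loosen them slightly. The forecaster concluded that these two effects should roughly cancel. The forecaster reasoned that two carbon-hydrogen bonds are traded for one hydrogen-hydrogen bond and one further carbon-carbon pi bond. That exchange should leave a sulfur ring of this kind uphill in electronic energy.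

How high is the barrier, then? Before any number, note that unless something else is named, an energy here is an electronic energy at ωB97M-V/def2-TZVP on geometries from B3LYP-D3(BJ)/def2-SVP in the gas phase and a barrier is counted from the reactant at its lowest located minimum. With that settled, the calculation arrives at a barrier that comes to 65.3 kcal/mol in electronic energy above the reactant at its lowest located minimum at ωB97M-V/def2-TZVP//B3LYP-D3(BJ)/def2-SVP in the gas phase. The blind forecast of 52.0 kcal/mol for the barrier in electronic energy above the reactant at its lowest located minimum at ωB97M-V/def2-TZVP//B3LYP-D3(BJ)/def2-SVP in the gas phase came out 13.3 kcal/mol too low.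

From where do you count? The reactant end of the path is a starting point of its own, and it carries a barrier that comes to 65.3 kcal/mol in electronic energy above the minimum at the reactant end of the path at ωB97M-V/def2-TZVP//B3LYP-D3(BJ)/def2-SVP in the gas phase.

Now keep the geometries and change the level of theory. With the saddle point and the minima on both sides kept as optimised at B3LYP-D3(BJ)/def2-SVP, the barrier in electronic energy above the reactant at its lowest located minimum in the gas phase comes to 62.1 kcal/mol at B3LYP-D3(BJ)/def2-SVP, 68.6 kcal/mol at B3LYP/6-31G(d), 67.8 kcal/mol at M06-2X/6-311+G(d,p) and 65.3 kcal/mol at ωB97M-V/def2-TZVP. In electronic energy in the gas phase, the change from B3LYP-D3(BJ)/def2-SVP to B3LYP/6-31G(d)//B3LYP-D3(BJ)/def2-SVP raises the barrier, counted from the reactant at its lowest located minimum, by 6.5 kcal/mol. Likewise, in electronic energy in the gas phase, the change from B3LYP-D3(BJ)/def2-SVP to M06-2X/6-311+G(d,p)//B3LYP-D3(BJ)/def2-SVP raises the barrier, counted from the reactant at its lowest located minimum, by 5.7 kcal/mol.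

And where does the step lead? The path closes with a 17.0 kcal/mol reaction energy in electronic energy between the minima at the two ends of the path at ωB97M-V/def2-TZVP//B3LYP-D3(BJ)/def2-SVP in the gas phase. The optimising level returns a 16.9 kcal/mol reaction energy in electronic energy between the minima at the two ends of the path at B3LYP-D3(BJ)/def2-SVP in the gas phase. The separated molecules give an 18.2 kcal/mol reaction energy in electronic energy between the separate, relaxed molecules of the two sides at ωB97M-V/def2-TZVP//B3LYP-D3(BJ)/def2-SVP in the gas phase. The blind forecast of 10.0 kcal/mol for the reaction energy in electronic energy between the separate, relaxed molecules of the two sides at ωB97M-V/def2-TZVP//B3LYP-D3(BJ)/def2-SVP in the gas phase came out 8.2 kcal/mol too low.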